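`COC(=O)[c:3]1oc(=O)[cH:4][cH:5][cH:6]1.CC(=O)[C:1]#[CH:2]`

Which bonds are made and which are broken, atom by atom, between C4, C2, C3 and C1 in `COC(=O)[c:3]1oc(=O)[cH:4][cH:5][cH:6]1.CC(=O)[C:1]#[CH:2]>>COC(=O)[C@:3]12OC(=O)[C@H:4]([CH:5]=[CH:6]1)[CH:2]=[C:1]2C(C)=O`?

The step drawn here, read from left to right, is a Diels-Alder reaction of a 2-pyrone with an alkyne.

The bonds to make are C4-C2 and C3-C1, two new bonds, and the drawing has no bond that breaks outright. Start with the pyrone, `COC(=O)[c:3]1[cH:6][cH:5][cH:4]c(=O)o1`: a six-membered ring of five carbons and one oxygen. C3 is bonded to the ring oxygen and carries the methyl ester group. C4 stands next to the ring carbonyl carbon and carries a hydrogen, as do C5 and C6. The partner, `[CH:2]#[C:1]C(C)=O`, is a terminal alkyne: C2 carries a hydrogen and C1 carries the acetyl group. C4-C2 joins the hydrogen-bearing end of the alkyne to the carbon beside the ring carbonyl, and C3-C1 joins the acetyl-bearing end to the ester-bearing carbon. In the pyrone the double bonds are drawn at C6-C3 and C4-C5, and each drops to a single bond. C5-C6, single in the pyrone, rises to a double bond. The triple bond C2-C1 drops to a double bond. In the product, `COC(=O)[C@:3]12[CH:6]=[CH:5][C@H:4]([CH:2]=[C:1]1C(C)=O)C(=O)O2`, C3 and C4 are joined by three bridges of two atoms each: the ring oxygen with the carbonyl carbon, C6 with C5, and C1 with C2.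

The zero of every barrier is the separated molecules; the geometries are those optimised in the gas phase, and a solvent model enters by single-point energies on them; all barriers rest on electronic energies from B3LYP-D3(BJ)/def2-SVP. From the gas phase to a conductor-like polarizable continuum model of acetonitrile this step's barrier goes from 12.6 kcal/mol to 14.8 kcal/mol: a change of +2.2 kcal/mol. In the class as counted, 389 steps, the median of the shifts is +1.3 kcal/mol, and +0.4 kcal/mol to +2.2 kcal/mol is the span of eight in ten; this step belongs to those counted and lies at the upper edge of that span. Should a further step of the class come up, the barrier in the gas phase plus 1.3 kcal/mol serves as the estimate of the one in the conductor-like model of acetonitrile, in most cases within 0.9 kcal/mol (so far does the span reach from its median); the margin takes up the spread of the shift: how near a continuum model comes to a real solvent is another matter; the margin of this class is larger than half of its median shift (0.9 kcal/mol against 1.3 kcal/mol): in eight of ten counted steps the barrier shifts the same way, by +0.4 kcal/mol at one end and +2.2 kcal/mol at the other. Taking this step as the case, 12.6 kcal/mol plus 1.3 kcal/mol is 13.9 kcal/mol; computed in the conductor-like model of acetonitrile, the barrier is 14.8 kcal/mol, a distance of 0.9 kcal/mol, inside the margin; with nothing added the gap would be 2.2 kcal/mol.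

How often such an estimate holds was counted on some computed cases of the class; for further cases it may hold less often.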